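Student: When somebody quotes "the barrier" for dichlorocarbene adding to the dimethyl alkyne, which number do they mean?

Tutor: Start with the drawing. In `[Cl:2][C:8][Cl:4]` the carbon C8 has only two neighbours, the chlorines Cl2 and Cl4. In `C[C:9]#[C:6]C` the carbons C9 and C6 share a triple bond, and each bears one methyl group. In the product `C[C:9]1=[C:6](C)[C@:8]1([Cl:2])[Cl:4]` C8 is joined to both of them: C8-C9 forms and C8-C6 forms, so a three-membered ring closes, and what remains between the two methyl-bearing carbons is drawn as a double bond.

A forecaster who saw only these structures reasoned that the chlorine lone pairs stabilise the carbene and should make it less reactive than a bare one. It thought the two methyl groups would ease the attack on the triple bond. It also argued that an alkyne should be a poorer partner than an alkene, so it expected a real barrier above a weakly bound complex. For the reaction energy the forecaster reasoned that two new sigma bonds are paid for with one pi bond, and that the ring and the lost lone-pair stabilisation would take something back. It therefore expected a strongly negative value.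

Before any energy, the convention: energies are given in electronic energy at ωB97M-V/def2-TZVP//B3LYP-D3(BJ)/def2-SVP in the gas phase, unless something else is named, and a barrier is counted from the complex of the two partners. At the saddle point the calculation finds a barrier in electronic energy above the complex of the two partners at ωB97M-V/def2-TZVP//B3LYP-D3(BJ)/def2-SVP in the gas phase that comes to 1.7 kcal/mol. The blind forecast of 9.0 kcal/mol for the barrier in electronic energy above the complex of the two partners at ωB97M-V/def2-TZVP//B3LYP-D3(BJ)/def2-SVP in the gas phase came out 7.3 kcal/mol too high. Across the whole step there is a -65.4 kcal/mol reaction energy in electronic energy between the minima at the two ends of the path at ωB97M-V/def2-TZVP//B3LYP-D3(BJ)/def2-SVP in the gas phase. As for that quantity, the blind forecast of -55.0 kcal/mol for the reaction energy in electronic energy between the minima at the two ends of the path at ωB97M-V/def2-TZVP//B3LYP-D3(BJ)/def2-SVP in the gas phase came out 10.4 kcal/mol too high.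

Now walk through the kinds of energy for this same saddle point. With the vibrational ground level included, going from electronic energy to electronic energy with zero-point energy at B3LYP-D3(BJ)/def2-SVP in the gas phase moves the barrier, counted from the complex of the two partners, by 0.0 kcal/mol, which counts as about the same. One step on, going from electronic energy to enthalpy at B3LYP-D3(BJ)/def2-SVP in the gas phase moves the barrier, counted from the complex of the two partners, by 0.7 kcal/mol, which counts as about the same. The harmonic free energy comes next: going from electronic energy to free energy (harmonic, 1 atm) at B3LYP-D3(BJ)/def2-SVP in the gas phase raises the barrier, counted from the complex of the two partners, by 1.7 kcal/mol, and the result is a barrier in free energy (harmonic, 1 atm) above the complex of the two partners at ωB97M-V/def2-TZVP//B3LYP-D3(BJ)/def2-SVP in the gas phase that comes to 3.3 kcal/mol. Treating the low modes after Grimme leaves a barrier in free energy (low modes after Grimme, 1 atm) above the complex of the two partners at ωB97M-V/def2-TZVP//B3LYP-D3(BJ)/def2-SVP in the gas phase that comes to 2.6 kcal/mol. The last choice is the standard state: for dissolved species a free energy is referred to a fixed molar concentration and not to a fixed gas pressure. On that footing the computed value is a barrier in free energy (low modes after Grimme, 1 M) above the complex of the two partners at ωB97M-V/def2-TZVP//B3LYP-D3(BJ)/def2-SVP in the gas phase that comes to 2.6 kcal/mol.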